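`[H]/N=[CH:9]\[C:4](=N\[H])[O:6][CH:3]=O`

You want the bonds to be made and broken, named by their atom labels: read them off C3, C4, O6 and C9 in `[H]/N=[CH:9]\[C:4](=N\[H])[O:6][CH:3]=O>>N=[C:4]=[O:6].[H]/N=[CH:9]\[CH:3]=O`. In this step a carbon-carbon bond forms, a carbon-carbon bond breaks, a carbon-oxygen bond breaks and a carbon-oxygen single bond becomes a double bond; the steps of its class, steps that start from one molecule, taken from two public data sets and computed anew, all share this pattern of bonds between the same elements. In the steps of one class the same bonds change and the same ones share an atom; the members have at most 10 non-hydrogen atoms.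

What do you start from? One open-chain molecule. C4 bears a doubly bonded nitrogen with a hydrogen on it, the oxygen O6 and the carbon C9. C9 carries one hydrogen and its own doubly bonded nitrogen, which also has a hydrogen. O6 leads on to C3, a formyl carbon with one hydrogen and a doubly bonded oxygen, and that end of the molecule is a formate ester. Now the changes, bond by bond. C3-C9 forms. C4-C9 breaks. C3-O6 breaks. C4-O6 rises to a double bond. Where are the reacting atoms at the saddle point? There C3, O6, C4 and C9 form a ring of four atoms. And what comes out? You get two molecules. One is isocyanic acid, `N=[C:4]=[O:6]`, in which C4 now bears its nitrogen and O6, each by a double bond. The other is `[H]/N=[CH:9]\[CH:3]=O`, in which C3 now bears C9 in place of O6, an aldehyde carbon joined to an imine carbon.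

Geometries from B3LYP-D3(BJ)/def2-SVP; on them electronic energies in the gas phase, barriers from the minimum at the reactant end of the path. This step's barrier is 75.7 kcal/mol at B3LYP/def2-SVP and 75.4 kcal/mol at B3LYP-D3(BJ)/def2-SVP: it moves by -0.3 kcal/mol. Its class, 107 steps computed alike, has a median of -1.2 kcal/mol for that change, with eight of ten from -2.2 kcal/mol to -0.3 kcal/mol: this step lies at the upper edge of that span. Add the class's median to a barrier at B3LYP/def2-SVP: in eight of ten or more of these steps the sum lay within 1.0 kcal/mol of the barrier at B3LYP-D3(BJ)/def2-SVP; on a next step of the class allow for as much. Taken as it is, this step's barrier at B3LYP/def2-SVP misses the one at B3LYP-D3(BJ)/def2-SVP by 0.3 kcal/mol; the class's median added gives a sum of 74.5 kcal/mol, 0.9 kcal/mol away: within the allowance; on this step the median added makes the miss larger, not smaller. This step belongs to the 107 steps counted.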